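Take the step as drawn: `C=C[N:3]=[N+:5]=[N-:4].C[C:2](C1CCCC1)=[CH2:8]>>C=C[N:3]1[N:5]=[N:4][C@@:2](C)(C2CCCC2)[CH2:8]1`. On the azide side, N3 carries a vinyl group, N4 is the terminal nitrogen, and N5 stands between them. On the alkene side, C2 carries a methyl group and a cyclopentyl group, while C8 is a methylene end. As drawn, from left to right, this step is a 1,3-dipolar cycloaddition of an azide to an alkene. N3-C8 and N4-C2 are the new bonds, and C8-C2 and N3-N5 each drop to a single bond. At the saddle point the reacting atoms form a ring of five atoms.

How high is the barrier to that ring closure, and how far does its number differ from level to level? To ask this at all, one has to know where the structures come from. The saddle point and the minima on both sides were optimised at B3LYP-D3(BJ)/def2-SVP, and every other level here is a single point on those geometries. Unless the sentence names something else, read every energy as electronic energy at B3LYP-D3(BJ)/def2-SVP in the gas phase and every barrier as measured from the separated molecules. With that settled, what does the geometry's own level say? The step faces a barrier that comes to 14.2 kcal/mol in electronic energy above the separated molecules at B3LYP-D3(BJ)/def2-SVP in the gas phase.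

What does the same saddle point give with a different basis set? A single point on these structures yields a barrier that comes to 13.0 kcal/mol in electronic energy above the separated molecules at B3LYP-D3(BJ)/6-31G(d)//B3LYP-D3(BJ)/def2-SVP in the gas phase. And with other functionals, each in its own basis set? Next comes a barrier that comes to 19.9 kcal/mol in electronic energy above the separated molecules at M06-2X/6-311+G(d,p)//B3LYP-D3(BJ)/def2-SVP in the gas phase. The remaining single point brings a barrier that comes to 21.0 kcal/mol in electronic energy above the separated molecules at ωB97M-V/def2-TZVP//B3LYP-D3(BJ)/def2-SVP in the gas phase.

What about the two ends of the path, the reactants and the product? The reaction energy belongs to a level just as the barrier does. The geometry's own level assigns this step a -33.1 kcal/mol reaction energy in electronic energy between the separate, relaxed molecules of the two sides at B3LYP-D3(BJ)/def2-SVP in the gas phase. The single point with the different basis set yields a -34.2 kcal/mol reaction energy in electronic energy between the separate, relaxed molecules of the two sides at B3LYP-D3(BJ)/6-31G(d)//B3LYP-D3(BJ)/def2-SVP in the gas phase. Next comes a -36.3 kcal/mol reaction energy in electronic energy between the separate, relaxed molecules of the two sides at M06-2X/6-311+G(d,p)//B3LYP-D3(BJ)/def2-SVP in the gas phase. The remaining single point brings a -35.5 kcal/mol reaction energy in electronic energy between the separate, relaxed molecules of the two sides at ωB97M-V/def2-TZVP//B3LYP-D3(BJ)/def2-SVP in the gas phase.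

One question is still open: counted against the level of the geometry, how large is each shift in the barrier, and in which direction? From B3LYP-D3(BJ)/def2-SVP to B3LYP-D3(BJ)/6-31G(d)//B3LYP-D3(BJ)/def2-SVP the barrier, counted from the separated molecules, falls by 1.2 kcal/mol; both barriers are in electronic energy in the gas phase. Taking the next single point, from B3LYP-D3(BJ)/def2-SVP to M06-2X/6-311+G(d,p)//B3LYP-D3(BJ)/def2-SVP the barrier, counted from the separated molecules, rises by 5.7 kcal/mol; both barriers are in electronic energy in the gas phase. And for the remaining one, from B3LYP-D3(BJ)/def2-SVP to ωB97M-V/def2-TZVP//B3LYP-D3(BJ)/def2-SVP the barrier, counted from the separated molecules, rises by 6.8 kcal/mol; both barriers are in electronic energy in the gas phase.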